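Start with the bonds you have to make, and read them off this drawing: `N#Cc1cccc([C:6]#[N+:3][CH2-:8])c1.FC(F)(F)[C:5]#[N:9]>>N#Cc1cccc([C:6]2=[N:3][CH2:8][N:9]=[C:5]2C(F)(F)F)c1`. You see two: C6-C5 forms and C8-N9 forms, and every member of this series makes the same pair. And what has to go? No bond is drawn as breaking outright. C5-N9 and N3-C6 are drawn as triple bonds in the reactants, and they stand as double bonds in the product.

Now look at the molecule that brings C6, N3 and C8: `[CH2-:8][N+:3]#[C:6]c1cccc(C#N)c1`. N3 carries a formal plus charge and C8 a formal minus charge, and a cyano group on the benzene ring stays as drawn in the product. This molecule is the same in all four members. What do you get at the end? The product `N#Cc1cccc([C:6]2=[N:3][CH2:8][N:9]=[C:5]2C(F)(F)F)c1` carries a five-membered ring. Walk round it and you pass C6, N3, C8, N9 and C5.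

So what differs from member to member? Only the group on C5, the atom that also takes one of the new bonds. That group sits directly on a reacting atom. Here are the four partners: `[N:9]#[C:5]C(F)(F)F` for trifluoromethyl, `CCC[C:5]#[N:9]` for propyl, `[N:9]#[C:5]c1ncco1` for oxazol-2-yl and `[N:9]#[C:5]c1cc(F)cc(F)c1` for 3,5-difluorophenyl. You can sort them as drawn. The trifluoromethyl and propyl groups join C5 through a carbon outside any ring, while the oxazol-2-yl and 3,5-difluorophenyl groups join it through a ring carbon. In the oxazol-2-yl group, that ring carbon stands between the ring oxygen and the ring nitrogen. The 3,5-difluorophenyl group carries two fluorines on its ring.

How high is the climb for each of them? Here the level is ωB97M-V/def2-TZVP//B3LYP-D3(BJ)/def2-SVP in the gas phase, energies are told in electronic energy and a barrier is measured from the separated molecules, save where something else is named. The calculation ranks the four members in rising order of the barrier in electronic energy above the separated molecules at ωB97M-V/def2-TZVP//B3LYP-D3(BJ)/def2-SVP in the gas phase: the trifluoromethyl member, -1.2 kcal/mol; the oxazol-2-yl member, 3.6 kcal/mol; the 3,5-difluorophenyl member, 6.0 kcal/mol; the propyl member, 8.6 kcal/mol. Between those values lies a range of 9.8 kcal/mol between the lowest and the highest value of the barrier in electronic energy above the separated molecules at ωB97M-V/def2-TZVP//B3LYP-D3(BJ)/def2-SVP in the gas phase in the series.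

Which other quantity moves along with the barrier? Take the reaction energy of each ring closure. The calculation orders the members in rising order of the reaction energy in electronic energy between the separate, relaxed molecules of the two sides at ωB97M-V/def2-TZVP//B3LYP-D3(BJ)/def2-SVP in the gas phase: the trifluoromethyl member, -73.0 kcal/mol; the oxazol-2-yl member, -68.5 kcal/mol; the 3,5-difluorophenyl member, -65.5 kcal/mol; the propyl member, -62.5 kcal/mol. Does the reaction energy go along with the barrier here?

Among the four members, the reaction energy between the separate, relaxed molecules of the two sides rises with the barrier in electronic energy above the separated molecules at ωB97M-V/def2-TZVP//B3LYP-D3(BJ)/def2-SVP in the gas phase.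

Now turn to the two new bonds at the transition state. How long is C6-C5 there? The optimised structures place the members in rising order of the length of C6-C5 at the transition state: the 3,5-difluorophenyl member, 2.24 Å, and the oxazol-2-yl member, 2.24 Å, and the trifluoromethyl member, 2.25 Å, about the same; the propyl member, 2.29 Å. And the other new bond, C8-N9? Here the members stand in rising order of the length of C8-N9 at the transition state: the propyl member, 2.30 Å; the 3,5-difluorophenyl member, 2.35 Å; the oxazol-2-yl member, 2.39 Å; the trifluoromethyl member, 2.54 Å. Does the C8-N9 distance go along with the barrier?

Among the four members, the C8-N9 distance at the transition state shrinks as the barrier in electronic energy above the separated molecules at ωB97M-V/def2-TZVP//B3LYP-D3(BJ)/def2-SVP in the gas phase rises.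

Next comes the place of the saddle point on the path. Bond orders are Wiberg bond orders in the IAO basis, at B3LYP-D3(BJ)/def2-SVP. The transition state is early in all four members. How far have the two new bonds come? The two forming bonds have made 18% of their change in bond order on average at the transition state of the trifluoromethyl member, while the two forming bonds have made 24% of their change in bond order on average at the transition state of the propyl member. The two forming bonds have made 24% of their change in bond order on average at the transition state of the oxazol-2-yl member, and the two forming bonds have made 24% of their change in bond order on average at the transition state of the 3,5-difluorophenyl member.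

How evenly do the two bonds change, then? The calculation lines up the members in rising order of the synchronicity at the transition state: the trifluoromethyl member, 0.77; the oxazol-2-yl member, 0.91, and the propyl member, 0.92, and the 3,5-difluorophenyl member, 0.93, about the same. Two of the members get a word of their own: C6-C5 and C8-N9 are about equally far along at the transition state of the propyl member, and C6-C5 and C8-N9 are about equally far along at the transition state of the 3,5-difluorophenyl member.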